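Which groups stand on or next to the reacting atoms of `COC(OC)[C:10]#[N+:6][N-:3][C:9]1=[C:2]([CH3:1])CCC1>>COC(OC)/[CH:10]=[N:6]/[N:3]=[C:9]1/CCC[C:2]1=[CH2:1]`? C10 carries a dimethoxymethyl group and no hydrogen. C1 is the carbon of a methyl group on the ring atom C2, and its three hydrogens include H1. C2 is double-bonded to C9, and C9 carries N3.

The step drawn here, read from left to right, is a [1,6] shift of hydrogen from a methyl group, cis to the dipole on the far carbon of the vinyl group, to the nitrile carbon of an N-vinyl nitrile imine, giving an azine.

This shift is one of two rival steps of this nitrile imine, and this calculation does not show it to beat the other, ring closure to a 4H-pyrazole.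

What is each molecule? The left side is a nitrile imine: N6 bears a formal positive charge, N3 a formal negative charge, and the chain ends at C9 of a cyclopentene ring. The right side is an azine with both nitrogens uncharged as drawn. Its ring is a cyclopentane, with C9 as an imine carbon, and C2 bears C1 as a methylene end.

Which bonds are new and which are gone? H1-C10 forms and H1-C1 breaks: H1 passes from C1 to C10, leaving C1 with two hydrogens and giving C10 one. C1-C2 rises to a double bond, C9-N3 rises to a double bond, and C2-C9 drops to a single bond. N6-C10 is drawn triple on the left and double on the right.

The geometries come from B3LYP-D3(BJ)/def2-SVP and stay the same at both levels; by reaction energy is meant the difference between the reactant and the product, each at its lowest located minimum; all energies are electronic energies in the gas phase.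

At B3LYP-D3(BJ)/def2-SVP this step's reaction energy is -21.9 kcal/mol; at ωB97M-V/def2-TZVP it is -29.1 kcal/mol, a shift of -7.2 kcal/mol.

For this class (99 counted steps), the median shift is -7.2 kcal/mol and eight of ten fall between -8.6 kcal/mol and -5.9 kcal/mol; this step is among those counted and lies inside that span.

With a further step of this class in hand, the reaction energy at ωB97M-V/def2-TZVP is estimated as the one at B3LYP-D3(BJ)/def2-SVP less 7.2 kcal/mol, allowing 1.4 kcal/mol, as far as that span reaches from the median; it is the shift's spread that the margin measures: how near either level comes to the true value is another matter.

On this step -21.9 kcal/mol less 7.2 kcal/mol gives -29.1 kcal/mol, which is the value computed at ωB97M-V/def2-TZVP to the tenth; the rule aside, 7.2 kcal/mol separates the value at B3LYP-D3(BJ)/def2-SVP from the value at ωB97M-V/def2-TZVP.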